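`C[c:6]1[n:3][n:8][cH:10][n:11][n:1]1.CO[C:2]#[C:7]C`

I look at the groups first. On the ring, C6 carries a methyl group and C10 a hydrogen. On the alkyne, C2 carries a methoxy group and C7 a methyl group. The step as drawn is `C[c:6]1[n:3][n:8][cH:10][n:11][n:1]1.CO[C:2]#[C:7]C>>CO[C:2]1=[C:7](C)[C@:6]2(C)[N:3]=[N:8][C@H:10]1[N:11]=[N:1]2`. The step drawn here, read from left to right, is a Diels-Alder reaction of an azine with an alkyne. The ring has six atoms, four of them nitrogen. Two bonds form: C6-C7 and C10-C2. C7-C2 drops to a double bond. N1-N11 and N3-N8 each rise to a double bond.

How high is the climb? The forecaster reasoned that the nitrogen-rich ring had a low-lying empty orbital. The methoxy group should raise the filled orbital of the alkyne. That pairing should make the frontier gap small. The methyl group on C6 should resist only mildly.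

And the energy of the adduct? The forecaster reasoned that two strong carbon-carbon bonds would outweigh one lost alkyne bond and a weak ring stabilisation. It judged the two remaining nitrogen-nitrogen double bonds not strongly stabilising. The bicyclic frame should carry some cost. The forecaster expected the adduct to lie clearly below the separated molecules.

I need an energy now. The level is ωB97M-V/def2-TZVP//B3LYP-D3(BJ)/def2-SVP in the gas phase, the energies are given in electronic energy and a barrier is counted from the separated molecules, unless something else is named. The calculation gives a 19.6 kcal/mol barrier in electronic energy above the separated molecules at ωB97M-V/def2-TZVP//B3LYP-D3(BJ)/def2-SVP in the gas phase. The blind forecast of 17.0 kcal/mol for the barrier in electronic energy above the separated molecules at ωB97M-V/def2-TZVP//B3LYP-D3(BJ)/def2-SVP in the gas phase was 2.6 kcal/mol too low.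

I keep this saddle point and change the kind of energy. Zero-point energy is the vibrational energy a molecule keeps even in its lowest state. With it I have a 21.2 kcal/mol barrier in electronic energy with zero-point energy above the separated molecules at ωB97M-V/def2-TZVP//B3LYP-D3(BJ)/def2-SVP in the gas phase. Enthalpy comes next, with a 20.1 kcal/mol barrier in enthalpy above the separated molecules at ωB97M-V/def2-TZVP//B3LYP-D3(BJ)/def2-SVP in the gas phase. Then I reach a 37.2 kcal/mol barrier in free energy (harmonic, 1 atm) above the separated molecules at ωB97M-V/def2-TZVP//B3LYP-D3(BJ)/def2-SVP in the gas phase. The treatment of the low modes brings a 36.1 kcal/mol barrier in free energy (low modes after Grimme, 1 atm) above the separated molecules at ωB97M-V/def2-TZVP//B3LYP-D3(BJ)/def2-SVP in the gas phase. The standard state brings a 35.3 kcal/mol barrier in free energy (harmonic, 1 M) above the separated molecules at ωB97M-V/def2-TZVP//B3LYP-D3(BJ)/def2-SVP in the gas phase. Both changes at once bring a 34.2 kcal/mol barrier in free energy (low modes after Grimme, 1 M) above the separated molecules at ωB97M-V/def2-TZVP//B3LYP-D3(BJ)/def2-SVP in the gas phase.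

Now the structures stay and the method changes. Level after level on the same structures (the saddle point and the minima on both sides, from B3LYP-D3(BJ)/def2-SVP), the barrier in electronic energy above the separated molecules in the gas phase reads 15.0 kcal/mol at B3LYP-D3(BJ)/def2-SVP, 17.4 kcal/mol at M06-2X/6-311+G(d,p), 19.8 kcal/mol at ωB97X-D/6-311+G(d,p), 22.2 kcal/mol at ωB97X-D/def2-TZVP and 19.6 kcal/mol at ωB97M-V/def2-TZVP. I compare three of these with the method of the geometry. Going from B3LYP-D3(BJ)/def2-SVP to M06-2X/6-311+G(d,p)//B3LYP-D3(BJ)/def2-SVP, in electronic energy in the gas phase, raises the barrier, counted from the separated molecules, by 2.4 kcal/mol. Going from B3LYP-D3(BJ)/def2-SVP to ωB97X-D/6-311+G(d,p)//B3LYP-D3(BJ)/def2-SVP, in electronic energy in the gas phase, raises the barrier, counted from the separated molecules, by 4.8 kcal/mol. Going from B3LYP-D3(BJ)/def2-SVP to ωB97X-D/def2-TZVP//B3LYP-D3(BJ)/def2-SVP, in electronic energy in the gas phase, raises the barrier, counted from the separated molecules, by 7.2 kcal/mol.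

Solvent comes last. Going from the gas phase to a conductor-like polarizable continuum model of acetonitrile at B3LYP-D3(BJ)/def2-SVP, in electronic energy, moves the barrier, counted from the separated molecules, by 0.5 kcal/mol: the two values count as about the same. Going from the gas phase to the SMD (solvation model based on density) continuum model of acetonitrile at B3LYP-D3(BJ)/def2-SVP, in electronic energy, raises the barrier, counted from the separated molecules, by 2.6 kcal/mol. Going from the gas phase to a conductor-like polarizable continuum model of toluene at B3LYP-D3(BJ)/def2-SVP, in electronic energy, moves the barrier, counted from the separated molecules, by 0.4 kcal/mol: the two values count as about the same. Going from the gas phase to the SMD (solvation model based on density) continuum model of toluene at B3LYP-D3(BJ)/def2-SVP, in electronic energy, raises the barrier, counted from the separated molecules, by 3.4 kcal/mol.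

Where does the step lead? The path ends with a reaction energy of -37.7 kcal/mol in electronic energy between the minima at the two ends of the path at ωB97M-V/def2-TZVP//B3LYP-D3(BJ)/def2-SVP in the gas phase. I then note a reaction energy of -33.8 kcal/mol in electronic energy between the minima at the two ends of the path at B3LYP-D3(BJ)/def2-SVP in the gas phase. I also have a reaction energy of -44.5 kcal/mol in electronic energy between the separate, relaxed molecules of the two sides at ωB97M-V/def2-TZVP//B3LYP-D3(BJ)/def2-SVP in the gas phase. The blind forecast of -24.0 kcal/mol for the reaction energy in electronic energy between the separate, relaxed molecules of the two sides at ωB97M-V/def2-TZVP//B3LYP-D3(BJ)/def2-SVP in the gas phase was 20.5 kcal/mol too high.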